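Each reactant carries its substituent directly on a reacting carbon. In `CC(=O)[CH:2]=[N+:8]=[N-:4]`, C2 bears an acetyl group and one hydrogen and is bound to N8, the central nitrogen of the diazo unit, with N4 at the terminus. In `[CH:9]#[C:1]c1ccco1`, the inner alkyne carbon C1 bears a furan ring, joined through the ring carbon next to the ring oxygen, while the terminal carbon C9 bears only hydrogen. The reaction as drawn is `CC(=O)[CH:2]=[N+:8]=[N-:4].c1coc([C:1]#[CH:9])c1>>CC(=O)[C@H:2]1[N:8]=[N:4][CH:9]=[C:1]1c1ccco1`.

C2-C1 forms and N4-C9 forms, so C2, N8, N4, C9 and C1 end up joined in the ring of `CC(=O)[C@H:2]1[N:8]=[N:4][CH:9]=[C:1]1c1ccco1`, a ring of five atoms with the acetyl group on C2 and the furan ring on C1. The new ring links the acetyl-bearing carbon C2 to the furan-bearing carbon C1, and the terminal nitrogen N4 to the hydrogen-bearing carbon C9. As drawn, each of the two carbons C2 and C9 keeps its hydrogen. C2-N8 drops to a single bond. C1-C9, drawn triple on the left, is drawn double on the right.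

The step drawn here, read from left to right, is a 1,3-dipolar cycloaddition of a diazo compound to an alkyne.

The drawing alone leaves open the height of the barrier and the place of the transition state on the path. For all that comes, the level is B3LYP-D3(BJ)/def2-SVP in the gas phase, the energies are given in electronic energy and a barrier is counted from the complex of the two partners, unless something else is named. Bond orders are Wiberg bond orders in the IAO basis and charges are IAO charges.

The atoms to watch along the path are the pairs C2 with C1 and N4 with C9. 25% of the way along the stretch of the path in which the bonds change, the electronic energy at B3LYP-D3(BJ)/def2-SVP in the gas phase lies 20.1 kcal/mol above the complex of the two partners; C2-C1 measures 2.38 Å (bond order 0.19), N4-C9 measures 2.26 Å (0.22).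

Where does the transition state lie? The transition state is reached at 35% of the stretch of the path in which the bonds change. The optimised structure there has the reacting atoms in a ring of five atoms and is s-trans, the carbonyl oxygen lying on the side of its bond to C2 away from the double bond C2-N8.

How far have the bond changes come at the transition state? Judged by how far the bond changes have come at the transition state, 28% on average (under 40% early, over 60% late), the transition state is early; the per cent of the stretch says where it lies on the way, which is another measure.

How high is the barrier? The calculation finds a barrier that comes to 21.3 kcal/mol in electronic energy above the complex of the two partners at B3LYP-D3(BJ)/def2-SVP in the gas phase, and beside it a barrier that comes to 23.5 kcal/mol in electronic energy above the complex of the two partners at ωB97M-V/def2-TZVP//B3LYP-D3(BJ)/def2-SVP in the gas phase.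

The path runs in one stage.

Beyond the saddle point, the pairs to read are still C2 with C1 and N4 with C9. 52% of the way along the stretch of the path in which the bonds change, the electronic energy at B3LYP-D3(BJ)/def2-SVP in the gas phase lies 16.3 kcal/mol above the complex of the two partners; C2-C1 measures 2.08 Å (bond order 0.53), N4-C9 measures 1.99 Å (0.57).

From the point at 52% of that stretch the energy has 57.4 kcal/mol yet to fall to the minimum at the product end of the path. The step carries a -41.1 kcal/mol reaction energy in electronic energy between the minima at the two ends of the path at B3LYP-D3(BJ)/def2-SVP in the gas phase.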